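`CC[S@H+:4][Si-:6](C1CC1)C1CC1`

Which bonds have to be made and broken here? Read Si6-H4 and S4-H4 off the drawing: `CC[S@H+:4][Si-:6](C1CC1)C1CC1>>CC[S:4][SiH:6](C1CC1)C1CC1`. The step drawn here, read from left to right, is a shift of a hydrogen from sulfur to silicon in the Lewis adduct of a silylene with a single thiol molecule, the second half of the insertion into the S-H bond, computed in the gas phase. Start on the left: what do you see there? S4 has three neighbours: the ethyl group, H4 and Si6. It carries the formal positive charge, and Si6 carries the formal negative charge. Besides S4, what does Si6 hold? You find two cyclopropyl groups, and that gives Si6 three neighbours. Each cyclopropyl group is a three-membered ring of carbon atoms, attached through one ring carbon. The ethyl group reaches sulfur through its methylene end. Now turn to the right side. Where is H4? You find it bonded to Si6: Si6-H4 is the new bond, and S4-H4 is gone. Count the neighbours again. S4 has two, the ethyl group and Si6, and Si6 has four: S4, the former H4 and the two cyclopropyl groups. And the charges? The product is drawn with none on any atom, whereas the adduct has its plus and its minus on adjacent atoms, and each molecule is neutral overall. Reaction energies are differences between the reactant and the product, each at its lowest located minimum; electronic energies in the gas phase are used throughout; the two levels differ in how the energy is computed, not in the structures: the geometries are those of B3LYP-D3(BJ)/def2-SVP. From B3LYP-D3(BJ)/def2-SVP to ωB97M-V/def2-TZVP this step's reaction energy goes from -49.1 kcal/mol to -50.9 kcal/mol; that is a shift of -1.8 kcal/mol. For this class (141 counted steps), the same change of level shifts the reaction energy by -1.7 kcal/mol in the median, by -2.5 kcal/mol to -0.9 kcal/mol in eight of ten; this step is among those counted and lies inside that span. As to a further step of the class, take 1.7 kcal/mol off its reaction energy at B3LYP-D3(BJ)/def2-SVP to estimate the one at ωB97M-V/def2-TZVP, give or take 0.8 kcal/mol (how far that span reaches from its median); what the margin covers is the shift's spread among the counted steps, not the error of either level. On this step: -49.1 kcal/mol less 1.7 kcal/mol gives -50.8 kcal/mol, against -50.9 kcal/mol at ωB97M-V/def2-TZVP; the two values lie 0.1 kcal/mol apart, inside the margin; if the 1.7 kcal/mol is left out, the gap comes to 1.8 kcal/mol.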